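`C[C:9]1(C)[C:2](=O)[O:6][C@@H:1]1c1ccncc1>>C[C:9](C)=[CH:1]c1ccncc1.O=[C:2]=[O:6]`

`C[C:9]1(C)[C:2](=O)[O:6][C@H:1]1C1CCC1>>C[C:9](C)=[CH:1]C1CCC1.O=[C:2]=[O:6]`

The two reactions drawn here belong to one class: read from left to right, each is a loss of carbon dioxide from a beta-lactone ([2+2] cycloreversion to an alkene).

One group separates the two structures: the substituent on C1 is a pyridine ring in the 4-pyridyl member and a cyclobutane ring in the cyclobutyl member. The pyridine ring has six atoms, one of them nitrogen, and is attached through the carbon opposite that nitrogen. The cyclobutyl group is a saturated ring of four carbons, attached through one of them. The rest of the drawing is common to both. Each reactant contains a four-membered ring made up of C1, O6, C2 and C9. C2 is the carbonyl carbon, bonded to the ring oxygen O6 and to C9, and C9 bears two methyl groups. C1 bears one hydrogen and the varied group. In both reactions C9-C2 and C1-O6 break, C9-C1 rises to a double bond, and O6-C2 rises to a double bond. The varied group therefore stands directly on a reacting atom, C1. One product is carbon dioxide, made up of C2, O6 and the carbonyl oxygen. The other is an alkene with a double bond between C9 and C1, where C9 keeps its two methyl groups and C1 keeps its hydrogen and the varied group.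

At 1.0 kcal/mol or less a gap counts as too close to call; each structure is the one optimised at B3LYP-D3(BJ)/def2-SVP, whatever the level of its energy; both members' barriers are counted from the reactant at its lowest located minimum; the barriers are told in electronic energy, in the gas phase.

At B3LYP/def2-SVP the barrier is 40.0 kcal/mol for the 4-pyridyl member and 36.1 kcal/mol for the cyclobutyl member, a gap of 3.9 kcal/mol with the cyclobutyl member as the lower.

The 4-pyridyl member's barrier stands at 39.3 kcal/mol and the cyclobutyl member's at 35.5 kcal/mol at B3LYP-D3(BJ)/def2-SVP; the cyclobutyl member's is the lower by 3.8 kcal/mol.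

From B3LYP/def2-SVP to B3LYP-D3(BJ)/def2-SVP the 4-pyridyl member's barrier moves by -0.7 kcal/mol and the cyclobutyl member's by -0.6 kcal/mol; taken as the cyclobutyl member's barrier less the 4-pyridyl member's, the gap is -3.9 kcal/mol at B3LYP/def2-SVP and -3.8 kcal/mol at B3LYP-D3(BJ)/def2-SVP, a move of 0.1 kcal/mol.

For the 196 pairs counted in this class, which 106 reactions make up, a single barrier moves by a median of 0.7 kcal/mol, the gap of a pair by a median of 0.2 kcal/mol, signs left aside; eight of ten gaps keep within 0.4 kcal/mol; 147 of the pairs have a gap that is called at B3LYP/def2-SVP: at B3LYP-D3(BJ)/def2-SVP the order is kept in 144 of these, turned round in none and too close to call in 3; the count holds this pair too.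

If a further pair of this class is in question, the gap at B3LYP-D3(BJ)/def2-SVP is estimated as the gap at B3LYP/def2-SVP, plus or minus 0.4 kcal/mol in eight cases of ten; a barrier by itself moves by 0.7 kcal/mol in the median, at least twice as far as a gap (0.2 kcal/mol); the 0.4 kcal/mol comes from the spread of the gaps' moves and holds nothing of the error of either level.

Worked on this pair: a move of 0.1 kcal/mol, within the 0.4 kcal/mol that eight of ten keep; the pair's order holds: the cyclobutyl member has the lower barrier at B3LYP/def2-SVP and at B3LYP-D3(BJ)/def2-SVP.

How often such an estimate holds was counted on some computed cases of the class; for further cases it may hold less often.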